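At the reactant end of the path stand two molecules, and the whole change is drawn as `N=[CH2:9].C=[CH:1][O:5]C>>C[OH:5].[H]/N=[CH:9]\[CH:1]=C`. One partner is `[CH2:9]=N`: C9 carries H9 and a second hydrogen, and a double bond joins C9 to nitrogen. The nitrogen carries a hydrogen of its own, and no bond to it stands among those that change. The other partner is `C=[CH:1][O:5]C`: C1 carries a double bond to a methylene end and a single bond to O5, and O5 bears a methyl group.

Between the two sides of the drawing, C1-C9 and O5-H9 form, while C9-H9 and C1-O5 break. H9 passes from C9 to O5. O5 leaves C1 with its methyl group and H9 as `C[OH:5]`, and C1 and C9 remain joined in `[H]/N=[CH:9]\[CH:1]=C`, which keeps the nitrogen double bond on C9 and the methylene double bond on C1. The reacting atoms C1, C9, H9 and O5 form a ring of four atoms at the transition state.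

For what comes next, barriers are counted from the complex of the two partners; unless something else is named they are given in electronic energy, in the gas phase, at B3LYP-D3(BJ)/def2-SVP, and the bond orders are of Wiberg's kind, in the IAO basis. Take C1 and C9, then H9 and O5: at 4% of the stretch of the path in which the bonds change the electronic energy at B3LYP-D3(BJ)/def2-SVP in the gas phase is 31.2 kcal/mol above the complex of the two partners, with C1-C9 at 2.21 Å (bond order 0.11), O5-H9 at 1.83 Å (0.03), C9-H9 at 1.09 Å (0.89), C1-O5 at 1.39 Å (1.01).

How high does the path reach at the ring of C1, C9, O5 and H9? The climb comes out as a barrier of 89.2 kcal/mol in electronic energy above the complex of the two partners at B3LYP-D3(BJ)/def2-SVP in the gas phase. Beside it stands a barrier of 94.9 kcal/mol in electronic energy above the complex of the two partners at ωB97M-V/def2-TZVP//B3LYP-D3(BJ)/def2-SVP in the gas phase.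

Where on the way does the transition state of these four atoms lie? The transition state comes at 59% of the stretch of the path in which the bonds change. Judged by how far the bond changes have come at the transition state, 53% on average (under 40% early, over 60% late), the transition state is central; the per cent of the stretch says where it lies on the way, which is another measure.

At the transition state, which has come further, C1-C9 or C1-O5? At the transition state, C1-C9 is further along than C1-O5, and at the transition state, C1-O5 is less advanced than C9-H9.

And do C1-C9 and C1-O5 change together or one after the other? Along the path C1-C9 changes before C1-O5. C1-C9 reaches half of its change at 50% of the stretch of the path in which the bonds change, and C1-O5 reaches half of its change at 68% of that stretch.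

What of the two bonds at H9, C9-H9 and O5-H9: where along the stretch does each reach the middle of its change? C9-H9 reaches half of its change at 56% of that stretch, and O5-H9 reaches half of its change at 59% of that stretch. The path has a single stage.

Look again at C1 and O5, and at C9 and H9: at 99% of the stretch of the path in which the bonds change the electronic energy at B3LYP-D3(BJ)/def2-SVP in the gas phase is 38.8 kcal/mol above the complex of the two partners, with C1-C9 at 1.54 Å (bond order 1.02), O5-H9 at 0.97 Å (0.84), C9-H9 at 2.10 Å (0.02), C1-O5 at 1.85 Å (0.23). The point at 99% of that stretch is not the path's end: its energy stands 49.7 kcal/mol above the minimum at the product end of the path. The calculation gives a -10.9 kcal/mol reaction energy in electronic energy between the minima at the two ends of the path at B3LYP-D3(BJ)/def2-SVP in the gas phase.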